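`COC(C[CH2:8][C:2](=O)[N:4]=[N+:7]=[N-:5])OC>>COC(C[CH2:8][N:4]=[C:2]=O)OC.[N:7]#[N:5]`

`O=[C:2]([N:4]=[N+:7]=[N-:5])[CH2:8]COc1ccccc1>>[N:5]#[N:7].O=[C:2]=[N:4][CH2:8]COc1ccccc1`

The two reactions shown share their class: either one, taken from left to right as drawn, is a Curtius rearrangement.

Both reactions have the same labelled atoms and the same changes of bonds. The left-hand side of each is one molecule, an acyl azide: the carbonyl carbon C2 is bonded to the methylene carbon C8 and to N4 of the azide chain N4, N7, N5. The right-hand side of each is two molecules, an isocyanate and dinitrogen, which is made up of N7 and N5. C8-N4 is the new bond on the right-hand side, and C8-C2 and N4-N7 are lost. C2-N4 rises to a double bond, and N7-N5 is a triple bond on the right-hand side. The one changed group stands on the unlabelled methylene carbon attached to C8: the dimethoxymethyl member carries a dimethoxymethyl group there, bound through its carbon, and the phenoxy member carries a phenoxy group, bound through its oxygen. That methylene carbon is next to C8, and the changed group lies one atom further off. In the left-hand molecule, the chain runs from C2 through C8 to that carbon; in the isocyanate, it runs from N4 through C8 to that carbon.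

Lower means further towards the negative; at 1.0 kcal/mol or less apart, two reaction energies are too close to call; only the level changes; the reaction energies stay electronic and in the gas phase; structures are not part of the comparison: reactants and products are those optimised at B3LYP-D3(BJ)/def2-SVP for both levels; one definition serves both members: right-hand side less left-hand side, taken between the separate, relaxed molecules of the two sides.

At M06-2X/def2-TZVP, -52.0 kcal/mol is computed as the reaction energy of the dimethoxymethyl member, -54.2 kcal/mol as that of the phenoxy member; the phenoxy member's reaction energy is the lower of the two, by 2.2 kcal/mol.

For the reaction energy at ωB97M-V/def2-TZVP the calculation returns -51.9 kcal/mol for the dimethoxymethyl member and -54.4 kcal/mol for the phenoxy member: a difference of 2.5 kcal/mol, and the phenoxy member lies lower.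

The phenoxy member's reaction energy less the dimethoxymethyl member's equals the energy of an exchange on paper, in which the phenoxy member's reaction runs forwards and the dimethoxymethyl member's backwards.

Between M06-2X/def2-TZVP and ωB97M-V/def2-TZVP the shifts in reaction energy are +0.1 kcal/mol for the dimethoxymethyl member, -0.2 kcal/mol for the phenoxy member; the difference reads -2.2 kcal/mol at M06-2X/def2-TZVP and -2.5 kcal/mol at ωB97M-V/def2-TZVP and so changes by 0.3 kcal/mol.

From 203 reactions of this class 297 pairs were formed and counted: one reaction energy shifts by 0.2 kcal/mol and a pair's difference by 0.1 kcal/mol (median sizes); in eight pairs out of ten the difference changes by 0.3 kcal/mol at most; 143 pairs can be ranked at M06-2X/def2-TZVP, and at ωB97M-V/def2-TZVP the ranking is unchanged in 138, reversed in none and lost, as too close, in 5; this pair was itself counted.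

On a further pair from this class, the difference at M06-2X/def2-TZVP serves as the estimate at ωB97M-V/def2-TZVP, to within 0.3 kcal/mol eight times out of ten; the ranking is kept in 138 of 143 ranked pairs; for a single reaction energy the median shift is 0.2 kcal/mol, two times the difference's 0.1 kcal/mol or more; the 0.3 kcal/mol reflects how the differences scatter, not how accurate either level is.

This pair's own difference changes by 0.3 kcal/mol between the two settings, within the rule's 0.3 kcal/mol; the ranking is the same both times: the phenoxy member lies lower at M06-2X/def2-TZVP and at ωB97M-V/def2-TZVP.

How often such an estimate holds was counted on some computed cases of the class; for further cases it may hold less often.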